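In `C/[C:1](=[N:4]/[CH:7]=[CH:9]/O)[C:5](N)=O` the imine carbon C1 bears a methyl group and the carbamoyl carbon C5, which in turn carries an amide nitrogen and a carbonyl oxygen. C1 is doubly bonded to N4, N4 is joined to C7, and C7 is doubly bonded to C9, the carbon that bears the hydroxyl group. The chain C1, N4, C7, C9 is thus a four-atom conjugated unit with the carbamoyl group at one end and the hydroxyl group at the other.

What has to happen to reach `C[C-:1]=[N+:4]=[CH:7][CH:9](O)[C:5](N)=O`? C5-C1 breaks and C5-C9 forms, so the carbamoyl group moves from one end of the chain to the other. C9-C7 drops to a single bond and C7-N4 rises to a double bond. The product is drawn with a negative formal charge on C1 and a positive one on N4. The reacting atoms C5, C1, N4, C7 and C9 make up a ring of five atoms at the transition state.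

What would one expect from the structures alone? The forecaster pictured the carbamoyl carbon sliding along the chain with no intermediate, and it expected a smooth ascent and descent without a second phase. The forecaster judged the charge-separated product to be high in energy, so the transition state should lie toward the product side. The forecaster reasoned that the charge separation would develop only as both bonds change, so that neither bond should run clearly ahead of the other. The forecaster thought that a bridged arrangement on the chain would be costly, and it expected the energy of the product to add to that cost.

Two conventions come before any number. For the energies, the level is B3LYP-D3(BJ)/def2-SVP in the gas phase and the energies are given in electronic energy, unless something else is named; a barrier is counted from the minimum at the reactant end of the path. For the bonds, by bond order is meant the Wiberg bond order in the IAO basis.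

Where does the carbamoyl carbon stand near the reactant end of the path? The two distances from C5 are what to look at: 3% into the stretch of the path in which the bonds change, the electronic energy at B3LYP-D3(BJ)/def2-SVP in the gas phase stands at 27.6 kcal/mol above the minimum at the reactant end of the path; C5-C9 is 2.27 Å long (bond order 0.10), C5-C1 is 1.60 Å long (0.90).

On the shape of the path: the blind forecast that the path would run in one stage holds: the path runs in one stage.

The next thing to look at is the top of the energy profile and the same two distances from C5 there. The calculation finds that 58% into the stretch of the path in which the bonds change, the electronic energy at B3LYP-D3(BJ)/def2-SVP in the gas phase stands at 55.7 kcal/mol above the minimum at the reactant end of the path; C5-C9 is 1.77 Å long (bond order 0.66), C5-C1 is 2.01 Å long (0.41).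

How high is the top? The calculation gives a barrier in electronic energy above the minimum at the reactant end of the path at B3LYP-D3(BJ)/def2-SVP in the gas phase that comes to 55.7 kcal/mol. With the second functional on the same geometries it gives a barrier in electronic energy above the minimum at the reactant end of the path at ωB97M-V/def2-TZVP//B3LYP-D3(BJ)/def2-SVP in the gas phase that comes to 57.1 kcal/mol. On the height: the blind forecast of 45.0 kcal/mol for the barrier in electronic energy above the minimum at the reactant end of the path at B3LYP-D3(BJ)/def2-SVP in the gas phase came out 10.7 kcal/mol too low.

Where does the transition state lie? On its position: the blind forecast that the transition state would be late holds: judged by how far the bond changes have come, the transition state is late.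

Do the two bonds to C5 change together or one after the other? On the sequence: the forecast that the two bonds would change together along the path has the numbers leaning slightly against it: the bond orders put the forming of C5-C9 ahead of the breaking of C5-C1, though the lead is not large enough on every measure for a firm call.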